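In `C/[N+:3]([CH2-:4])=[CH:7]\C` the nitrogen N3 carries a methyl group and stands between two carbons: C4, a methylene end, and C7, which bears a methyl group. In `C/[CH:8]=[CH:2]/CO` the double bond joins C8, bearing a methyl group, to C2, bearing the hydroxymethyl group. Two new carbon-carbon bonds form on every path, and each product is a five-membered ring holding N3. The two ends of the first molecule can meet the two alkene carbons in two ways. On path 1 and path 2, C7-C8 and C4-C2 form, as drawn for path 2 in `C/[N+:3]([CH2-:4])=[CH:7]\C.C/[CH:8]=[CH:2]/CO>>C[N:3]1[CH2:4][C@@H:2](CO)[C@H:8](C)[C@H:7]1C`. On path 3 and path 4, C7-C2 and C4-C8 form, as drawn for path 4 in `C/[N+:3]([CH2-:4])=[CH:7]\C.C/[CH:8]=[CH:2]/CO>>C[N:3]1[CH2:4][C@H:8](C)[C@@H:2](CO)[C@H:7]1C`. Each pairing then comes in two shapes, named by the methyl group on the alkene: path 1 and path 3 are endo, path 2 and path 4 are exo. Path 1 ends in `C[C@@H]1[C@@H](CO)CN(C)[C@@H]1C`, path 2 in `C[C@H]1[C@H](CO)CN(C)[C@@H]1C`, path 3 in `C[C@@H]1CN(C)[C@H](C)[C@H]1CO` and path 4 in `C[C@@H]1[C@H](CO)[C@@H](C)CN1C`.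

The forecaster reasoned that paths 3 and 4 would force the hydroxymethyl group next to the methyl on C7, and that paths 1 and 2 should lie below them. Within each pair the forecaster expected that the hydroxyl hydrogen would reach toward the negatively polarised carbon terminus in the endo shape, and that this contact should outweigh the cost of the methyl on C8. It reasoned that the barriers would rise from path 1 through path 2 and path 3 to path 4.

Energies are given in electronic energy at ωB97M-V/def2-TZVP//B3LYP-D3(BJ)/def2-SVP in the gas phase and a barrier is counted from the separated molecules, unless something else is named. The blind forecast that the barriers would rise in the order path 1, path 2, path 3 and path 4 does not hold: in rising order of the barrier in electronic energy above the separated molecules at ωB97M-V/def2-TZVP//B3LYP-D3(BJ)/def2-SVP in the gas phase: path 2, -3.9 kcal/mol; path 3, -2.6 kcal/mol, and path 4, -2.2 kcal/mol, and path 1, -1.8 kcal/mol, about the same.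

The saddle points themselves come next, with attention on the two new carbon-carbon bonds. Bond orders are Wiberg bond orders in the IAO basis, at B3LYP-D3(BJ)/def2-SVP. Take path 2. C4-C2 at the transition state of path 2, 2.53 Å, is longer than C7-C8, 2.34 Å, and the two forming bonds have made 27% of their change in bond order on average at the transition state of path 2. That saddle point has a synchronicity of 0.95 at the transition state of path 2, and C7-C8 and C4-C2 are about equally far along at the transition state of path 2.

Path 4 has the other pairing in the exo shape. C7-C2 at the transition state of path 4, 2.55 Å, is longer than C4-C8, 2.50 Å, and the two forming bonds have made 22% of their change in bond order on average at the transition state of path 4. The optimised structure carries a synchronicity of 0.97 at the transition state of path 4, and C4-C8 and C7-C2 are about equally far along at the transition state of path 4.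

Path 3 has that pairing in the endo shape. C7-C2 at the transition state of path 3, 2.56 Å, and C4-C8, 2.55 Å, are about the same, and the two forming bonds have made 17% of their change in bond order on average at the transition state of path 3. Here the calculation has a synchronicity of 0.94 at the transition state of path 3, and at the transition state of path 3, C4-C8 and C7-C2 are about equally far along.

Path 1 is the endo member of the pairing that joins C7 to C8. C7-C8 at the transition state of path 1, 2.43 Å, is shorter than C4-C2, 2.57 Å, and the two forming bonds have made 25% of their change in bond order on average at the transition state of path 1. Its saddle point shows a synchronicity of 0.97 at the transition state of path 1, and at the transition state of path 1, C7-C8 and C4-C2 are about equally far along. Across the series, the transition state is early in all four paths.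

For the barriers as a whole, the series spans a range of 2.1 kcal/mol between the lowest and the highest value of the barrier in electronic energy above the separated molecules at ωB97M-V/def2-TZVP//B3LYP-D3(BJ)/def2-SVP in the gas phase in the series. Path 2 is favoured over path 3, of the paths computed. Set side by side, the barrier in electronic energy above the separated molecules at ωB97M-V/def2-TZVP//B3LYP-D3(BJ)/def2-SVP in the gas phase of path 3 lies 1.3 kcal/mol above that of path 2.

Toward the products, in rising order of the reaction energy in electronic energy between the separate, relaxed molecules of the two sides at ωB97M-V/def2-TZVP//B3LYP-D3(BJ)/def2-SVP in the gas phase: path 2, -81.7 kcal/mol; path 3, -78.1 kcal/mol; path 4, -76.9 kcal/mol; path 1, -75.7 kcal/mol.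

Path 2 comes to a -7.3 kcal/mol barrier in electronic energy above the separated molecules at B3LYP-D3(BJ)/def2-SVP in the gas phase on path 2. Path 3 comes to a -4.6 kcal/mol barrier in electronic energy above the separated molecules at B3LYP-D3(BJ)/def2-SVP in the gas phase on path 3.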